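What happens to the bonds in this step, and how far does its barrier move between two kinds of calculation?

Begin with the groups drawn at the reacting atoms of the step `[H]/N=[CH:5]\[N:2](C)[CH2:3]C>>C/[N:2]=[CH:3]/C.N=[CH2:5]`. By its class are meant the steps of two public data sets, computed anew, that share its pattern of bonds formed, broken and changed in order between the same elements. The reactant is an amidine. Its carbon C5 bears one hydrogen and a double bond to an imine nitrogen that carries a hydrogen of its own, and the remaining bond of C5 goes to the amine nitrogen N2. N2 carries a methyl group and an ethyl group. C3 is the methylene carbon of that ethyl group: it is bonded to N2, to the methyl group that ends the chain, and to two hydrogens, of which H3 is the one that reacts. The imine nitrogen and the methyl group on N2 stand next to the reacting atoms and keep all their bonds.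

One molecule stands on the left of the arrow and two stand on the right. H3 passes from C3 to C5: C3-H3 breaks and C5-H3 forms. N2-C5 breaks, and that is the bond whose loss separates the two fragments. C3-N2 rises to a double bond. At the saddle point the reacting atoms C3, N2, C5 and H3 form a ring of four atoms. On the right stand two imines. In `C/[CH:3]=[N:2]/C` the new double bond joins N2, which keeps its methyl group, to C3, which bears a methyl group and one hydrogen. In `[CH2:5]=N`, methanimine, C5 bears two hydrogens, the former H3 among them, beside its double bond to nitrogen.

Both barriers are electronic energies in the gas phase, counted from the minimum at the reactant end of the path, on geometries from B3LYP-D3(BJ)/def2-SVP. This step's barrier reads 98.1 kcal/mol at B3LYP/def2-SVP and 98.3 kcal/mol at B3LYP-D3(BJ)/def2-SVP, a move by +0.2 kcal/mol. Of its class 86 steps are computed alike: for them that move has a median of -0.3 kcal/mol, and eight of ten lie between -0.7 kcal/mol and +0.2 kcal/mol: this step lies at the upper edge of that span. The class's median move, -0.3 kcal/mol, is small: what counts on a next step of this class computed alike is the allowance: the barrier at B3LYP/def2-SVP with the median added came within 0.5 kcal/mol of the barrier at B3LYP-D3(BJ)/def2-SVP in eight of ten or more of these steps. This step's own sum, 97.8 kcal/mol, misses its barrier at B3LYP-D3(BJ)/def2-SVP by 0.5 kcal/mol: within the allowance; without the median added the miss is 0.2 kcal/mol; this step is one of the 86 steps counted.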